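`COCc1cccc([C:5]#[N+:1][S-:9])c1.Br[C:2]#[CH:4]>>COCc1cccc(-[c:5]2[n:1][s:9][c:2](Br)[cH:4]2)c1`

`O=C(c1cccc([C:5]#[N+:1][S-:9])c1)C(F)(F)F.Br[C:2]#[CH:4]>>O=C(c1cccc(-[c:5]2[n:1][s:9][c:2](Br)[cH:4]2)c1)C(F)(F)F`

One class holds both reactions shown: taken from left to right as drawn, either one is a 1,3-dipolar cycloaddition of a nitrile sulfide to an alkyne.

One group separates the two structures: the methoxymethyl member has a methylene carbon bearing a methoxy oxygen on the benzene ring, and at that ring position the trifluoroacetyl member has a ketone carbonyl whose carbon bears a trifluoromethyl group. On the left-hand side of each reaction stand two molecules. One is the substituted benzene with the nitrile sulfide chain on it: C5 is attached to the ring and triply bonded to N1, N1 bears the plus charge, and S9 at the end of the chain bears the minus charge. The other is the alkyne, with bromine on C2 and hydrogen on C4. On the right-hand side of each reaction stands one molecule with no formal charges, in which C5, N1, S9, C2 and C4 make up a five-membered ring. In both reactions the right-hand side has two bonds that the left-hand side has not: C5-C4 and S9-C2. No link between two atoms is gone; the triple bonds C5-N1 and C4-C2 of the left-hand side are ring bonds on the right. The changed group is on none of the atoms whose bonds change and next to none of them. It stands on the benzene ring, meta to the ring carbon that carries C5, on both sides of both reactions.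

For both members the reaction energy is taken between the separate, relaxed molecules of the two sides, right-hand side less left-hand side; the same structures, those optimised in the gas phase, are used in both media; the reaction energies compared are electronic ones, from the single level B3LYP-D3(BJ)/def2-SVP; lower means more negative or less positive, and a lower member is named only where the two differ by more than 1.0 kcal/mol.

In the gas phase the methoxymethyl member shows a reaction energy of -84.3 kcal/mol, the trifluoroacetyl member one of -86.4 kcal/mol; the trifluoroacetyl member's reaction energy is the lower of the two, by 2.1 kcal/mol.

In a conductor-like polarizable continuum model of acetonitrile the reaction energy of the methoxymethyl member is -80.6 kcal/mol and that of the trifluoroacetyl member -82.5 kcal/mol: a difference of 1.9 kcal/mol, and the trifluoroacetyl member lies lower.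

Run the trifluoroacetyl member's reaction forwards and the methoxymethyl member's backwards, on paper: the energy of that exchange is the trifluoroacetyl member's reaction energy less the methoxymethyl member's.

The methoxymethyl member's reaction energy shifts by +3.7 kcal/mol between the gas phase and the conductor-like model of acetonitrile; the trifluoroacetyl member's shifts by +3.9 kcal/mol; the difference reads -2.1 kcal/mol in the gas phase and -1.9 kcal/mol in the conductor-like model of acetonitrile and so changes by 0.2 kcal/mol.

In this class, where 363 pairs of 281 reactions are counted, a reaction energy shifts by 3.5 kcal/mol in the median, a difference by 0.4 kcal/mol (sizes only); eight in ten differences change by 1.0 kcal/mol at most; ranking is possible in the gas phase for 186 pairs: in the conductor-like model of acetonitrile the ranking comes out the same in 168, opposite in 6, too close to call in 12; that count includes this pair.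

Looking ahead to the next pair of this class, the difference in the gas phase serves as the estimate in the conductor-like model of acetonitrile, to within 1.0 kcal/mol eight times out of ten; of the 186 ranked pairs the ranking survives in 168; the 0.4 kcal/mol of a difference compares with 3.5 kcal/mol for a reaction energy on its own: at least double; what is measured is the change of medium, not the error of the continuum model.

For this pair the rule is off by 0.2 kcal/mol, a miss within the 1.0 kcal/mol that covers eight pairs in ten; the trifluoroacetyl member stays the lower member, in the gas phase and in the conductor-like model of acetonitrile.

How often such an estimate holds was counted on some computed cases of the class; for further cases it may hold less often.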